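`CO[C:2](C(=[OH+])[C:9](OC)=[CH2:4])=[CH2:1]`

The bonds to watch are C1-C4, C1-C2 and C9-C4, all in this reaction: `CO[C:2](C(=[OH+])[C:9](OC)=[CH2:4])=[CH2:1]>>CO[C+:2]1C(O)=[C:9](OC)[CH2:4][CH2:1]1`. Read the chain of the cation from one end to the other: C1, C2, the protonated carbonyl carbon, C9, C4. C1 and C4 are methylene ends. C2 and C9 each carry a methoxy group, and both are bonded to the carbonyl carbon. C1-C4 forms and closes the ring. C1-C2 drops to a single bond, and C9-C4 drops to a single bond as well, while the bond from the carbonyl carbon to C9 rises to a double bond. The product `COC1=C(O)[C+](OC)CC1` holds a five-membered ring. Its positive charge is drawn on a carbon bearing a methoxy group, and the oxygen of the old carbonyl is now a hydroxyl group.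

As drawn, from left to right, this step is a Nazarov cyclisation.

How high is the climb to the saddle point of this ring closure? And when someone quotes "the barrier", which number do they mean, given that one saddle point can be quoted in several ways? How far apart do those numbers lie?

We need a baseline before anything else. Barriers are counted from the reactant at its lowest located minimum; unless something else is named they are given in electronic energy, in the gas phase, at ωB97M-V/def2-TZVP//B3LYP-D3(BJ)/def2-SVP. On that footing, the ring closure faces a 16.5 kcal/mol barrier in electronic energy above the reactant at its lowest located minimum at ωB97M-V/def2-TZVP//B3LYP-D3(BJ)/def2-SVP in the gas phase.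

Now take the same saddle point and change the kind of energy, one correction at a time. Next comes a 16.0 kcal/mol barrier in electronic energy with zero-point energy above the reactant at its lowest located minimum at ωB97M-V/def2-TZVP//B3LYP-D3(BJ)/def2-SVP in the gas phase. Enthalpy brings a 15.6 kcal/mol barrier in enthalpy above the reactant at its lowest located minimum at ωB97M-V/def2-TZVP//B3LYP-D3(BJ)/def2-SVP in the gas phase. The free energy is the figure a synthetic chemist tends to reach for, and the calculation has a 16.8 kcal/mol barrier in free energy (harmonic, 1 atm) above the reactant at its lowest located minimum at ωB97M-V/def2-TZVP//B3LYP-D3(BJ)/def2-SVP in the gas phase. The treatment of the low modes gives a 16.3 kcal/mol barrier in free energy (low modes after Grimme, 1 atm) above the reactant at its lowest located minimum at ωB97M-V/def2-TZVP//B3LYP-D3(BJ)/def2-SVP in the gas phase.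

A standard state is the agreed reference for a free energy: for a dissolved species it means a fixed concentration, and for a gas a fixed pressure. Changing that reference gives a 16.8 kcal/mol barrier in free energy (harmonic, 1 M) above the reactant at its lowest located minimum at ωB97M-V/def2-TZVP//B3LYP-D3(BJ)/def2-SVP in the gas phase and a 16.3 kcal/mol barrier in free energy (low modes after Grimme, 1 M) above the reactant at its lowest located minimum at ωB97M-V/def2-TZVP//B3LYP-D3(BJ)/def2-SVP in the gas phase.

Now leave the atoms where they are and change the method. With the saddle point and the minima on both sides kept as optimised at B3LYP-D3(BJ)/def2-SVP, the barrier in electronic energy above the reactant at its lowest located minimum in the gas phase comes to 17.2 kcal/mol at B3LYP-D3(BJ)/def2-SVP, 17.8 kcal/mol at M06-2X/6-311+G(d,p), 18.0 kcal/mol at M06-2X/6-31G(d), 17.0 kcal/mol at ωB97X-D/6-311+G(d,p) and 16.5 kcal/mol at ωB97M-V/def2-TZVP. Then take the methods one at a time. Set against B3LYP-D3(BJ)/def2-SVP, M06-2X/6-311+G(d,p)//B3LYP-D3(BJ)/def2-SVP moves the barrier, counted from the reactant at its lowest located minimum, by 0.6 kcal/mol, which counts as about the same, both in electronic energy in the gas phase. In the same way, set against B3LYP-D3(BJ)/def2-SVP, M06-2X/6-31G(d)//B3LYP-D3(BJ)/def2-SVP moves the barrier, counted from the reactant at its lowest located minimum, by 0.8 kcal/mol, which counts as about the same, both in electronic energy in the gas phase. Finally, set against B3LYP-D3(BJ)/def2-SVP, ωB97X-D/6-311+G(d,p)//B3LYP-D3(BJ)/def2-SVP moves the barrier, counted from the reactant at its lowest located minimum, by 0.2 kcal/mol, which counts as about the same, both in electronic energy in the gas phase.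

That leaves the question of where the step leads once the ring is closed. The ring closure ends with a -43.6 kcal/mol reaction energy in electronic energy between the minima at the two ends of the path at ωB97M-V/def2-TZVP//B3LYP-D3(BJ)/def2-SVP in the gas phase. The geometry's own method returns a -40.4 kcal/mol reaction energy in electronic energy between the minima at the two ends of the path at B3LYP-D3(BJ)/def2-SVP in the gas phase.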